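`C=CC[N:6]=[N+:5]=[N-:3].FC(F)[C:4]#[CH:2]`

Let us begin at the board with the atoms that will react and whatever is attached to them. On the azide, N6 carries an allyl group, a three-carbon chain that ends in its own carbon-carbon double bond. N5 stands in the middle of the nitrogen chain with a formal positive charge, and N3 stands at the end with a formal negative charge and no substituent. On the alkyne, C4 carries a difluoromethyl group, whose carbon bears two fluorines and a hydrogen, and C2 carries only a hydrogen.

So what we have on the board is `C=CC[N:6]=[N+:5]=[N-:3].FC(F)[C:4]#[CH:2]>>C=CC[n:6]1[n:5][n:3][cH:2][c:4]1C(F)F`.

As drawn, from left to right, this step is a 1,3-dipolar cycloaddition of an azide to an alkyne.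

Two bonds form: N6-C4 and N3-C2. The product is drawn with a five-membered ring, and every atom of both reactants is still present in it. The allyl group is drawn the same on both sides, with its carbon-carbon double bond intact. In the drawn product, the nitrogen with the allyl group and the carbon with the difluoromethyl group are ring neighbours, and the carbon with the hydrogen is bonded to N3.

The saddle point between these two sides and the minima on either side of it were optimised at B3LYP-D3(BJ)/def2-SVP. Every other level we discuss today is a single point on those geometries. That leaves us with two open questions. How high is the barrier at each level? And how far does the number differ from one level to the next?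

The setting, unless another is named: electronic energy, B3LYP-D3(BJ)/def2-SVP, the gas phase; a barrier is measured from the separated molecules.

We take the shifts ahead of the barriers themselves.

Set against B3LYP-D3(BJ)/def2-SVP, M06-2X/6-311+G(d,p)//B3LYP-D3(BJ)/def2-SVP raises the barrier, counted from the separated molecules, by 5.6 kcal/mol, both in electronic energy in the gas phase.

Now we change the name of the method and keep the basis set: set against B3LYP-D3(BJ)/def2-SVP, ωB97X-D/6-311+G(d,p)//B3LYP-D3(BJ)/def2-SVP raises the barrier, counted from the separated molecules, by 6.4 kcal/mol, both in electronic energy in the gas phase.

Then we keep that method and change the basis set: set against B3LYP-D3(BJ)/def2-SVP, ωB97X-D/def2-SVP//B3LYP-D3(BJ)/def2-SVP raises the barrier, counted from the separated molecules, by 3.7 kcal/mol, both in electronic energy in the gas phase.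

Now for the barriers themselves, in the same order, with the geometry's own level at the head of the column. The calculation starts us off with a barrier above the separated molecules, in electronic energy at B3LYP-D3(BJ)/def2-SVP in the gas phase that comes to 9.6 kcal/mol. Beneath it we write a barrier above the separated molecules, in electronic energy at M06-2X/6-311+G(d,p)//B3LYP-D3(BJ)/def2-SVP in the gas phase that comes to 15.2 kcal/mol. The next line of the column has a barrier above the separated molecules, in electronic energy at ωB97X-D/6-311+G(d,p)//B3LYP-D3(BJ)/def2-SVP in the gas phase that comes to 16.0 kcal/mol. The column ends with a barrier above the separated molecules, in electronic energy at ωB97X-D/def2-SVP//B3LYP-D3(BJ)/def2-SVP in the gas phase that comes to 13.3 kcal/mol.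

That leaves the step as a whole, from the two reactants to the ring, and we keep the same order of levels. At the head of this second column we have a reaction energy of -79.6 kcal/mol between the separate, relaxed molecules of the two sides, in electronic energy at B3LYP-D3(BJ)/def2-SVP in the gas phase. Beneath it stands a reaction energy of -77.9 kcal/mol between the separate, relaxed molecules of the two sides, in electronic energy at M06-2X/6-311+G(d,p)//B3LYP-D3(BJ)/def2-SVP in the gas phase. The next line has a reaction energy of -79.0 kcal/mol between the separate, relaxed molecules of the two sides, in electronic energy at ωB97X-D/6-311+G(d,p)//B3LYP-D3(BJ)/def2-SVP in the gas phase. The column ends with a reaction energy of -86.2 kcal/mol between the separate, relaxed molecules of the two sides, in electronic energy at ωB97X-D/def2-SVP//B3LYP-D3(BJ)/def2-SVP in the gas phase.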